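`C1=[N:2][CH2:6][CH2:8]O1`

The reacting carbons are two neighbouring methylene groups of a ring, C6 bonded to the ring nitrogen N2 and C8 bonded to the ring oxygen, in `C1=[N:2][CH2:6][CH2:8]O1>>C(O[CH3:8])=[N+:2]=[CH-:6]`. Sorted by what happens to the bonds, this step stands with steps that start from one molecule, from two public data sets, recomputed alike, in which likewise a carbon-hydrogen bond forms, a carbon-carbon bond breaks, a carbon-hydrogen bond breaks and a carbon-nitrogen single bond becomes a double bond. For the class it counts which bonds change and which of them share an atom, nothing else in the molecule; no member has more than 10 non-hydrogen atoms. The starting molecule is a neutral oxazoline. Its five ring atoms are N2, C6, C8, the oxygen, and a carbon that stands between the oxygen and N2, carries one hydrogen and is doubly bonded to N2. C6 bears two hydrogens, one of them H6, and C8 bears two of its own. N2 carries no hydrogen and is bonded to that ring carbon and to C6. H6 is the atom that changes partners: C6-H6 breaks and C8-H6 forms in the same step. C8-C6 breaks as well, and the ring opens. C6-N2 rises to a double bond. The product is an open chain. New in it are a methyl group on the oxygen, made from C8, which now bears three hydrogens, a formal plus charge on N2, and a formal minus charge on C6, which keeps a single hydrogen. Both barriers are electronic energies in the gas phase, counted from the minimum at the reactant end of the path, on geometries from B3LYP-D3(BJ)/def2-SVP. From M06-2X/def2-TZVP to ωB97M-V/def2-TZVP this step's barrier goes from 84.6 kcal/mol to 85.8 kcal/mol: by +1.2 kcal/mol. Over 94 steps of the class, computed alike, that change has a median of -0.3 kcal/mol; its middle eight tenths run from -1.1 kcal/mol to +1.1 kcal/mol: this step lies over the upper end of that span. The class's median move is small, -0.3 kcal/mol, so it is the allowance that counts; take the barrier at M06-2X/def2-TZVP of a next step computed alike and add the median of its class; the barrier at ωB97M-V/def2-TZVP should lie within 1.4 kcal/mol of that: the sum lay that near in eight of ten or more of the steps counted. This step's own two misses: 1.2 kcal/mol with nothing added, 1.5 kcal/mol with the median added (84.3 kcal/mol against 85.8 kcal/mol); the second is outside the allowance; on this step the median added makes the miss larger, not smaller. This step belongs to the 94 steps counted.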